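Exam question: for the step `FC(F)(F)C[C:5](CC(F)(F)F)=[O+:6][O-:2].CC[OH:1]>>CC[O:1][C:5](CC(F)(F)F)(CC(F)(F)F)[O:6][OH:2]`, where does the transition state lie and how do the bonds change along the path?

Answer: C5-O1 and O2-H1 have to form, and O1-H1 has to break. In the drawn structures C5-O6 also drops to a single bond. The partners are the carbonyl oxide `[O-:2][O+:6]=[C:5](CC(F)(F)F)CC(F)(F)F` and the alcohol `CC[OH:1]`. In the carbonyl oxide, C5 carries two equal side chains, each a methylene group capped by a trifluoromethyl group, and is double-bonded to O6. O6 carries the formal positive charge and is joined to O2, which carries the formal negative charge. In the alcohol, H1 sits on O1, and O1 bears the ethyl group. The drawn product `CC[O:1][C:5](CC(F)(F)F)(CC(F)(F)F)[O:6][OH:2]` has no formal charges: C5 now holds O1 and O6, O6 stays joined to O2, and O2 ends with the former H1. The atom H1 changes its oxygen, from O1 to O2. The step drawn here, read from left to right, is an addition of the O-H bond of a single water or alcohol molecule across a carbonyl oxide, computed in the gas phase.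

Two matters stay open: where the transition state lies, and how the bonds that change relate along the path. To follow the path, unless the sentence names something else, read every energy as electronic energy at B3LYP-D3(BJ)/def2-SVP in the gas phase and every barrier as measured from the complex of the two partners. Also, by bond order is meant the Wiberg bond order in the IAO basis.

The atoms to watch along the path are C5, O1, O2 and H1: once 1% of the stretch of the path in which the bonds change lies behind, the electronic energy at B3LYP-D3(BJ)/def2-SVP in the gas phase has come to 5.4 kcal/mol above the complex of the two partners; C5-O1 measures 2.32 Å (bond order 0.13), O2-H1 measures 1.79 Å (0.11), O1-H1 measures 0.99 Å (0.76).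

Where does the transition state lie? 34% of the stretch of the path in which the bonds change lies before the transition state. How far have the three forming and breaking bonds come at that saddle point? At the transition state the three forming and breaking bonds stand, on average, at 27% of their change in bond order; under 40% counts as early and over 60% as late, so it is early; the per cent of the stretch measures something else, the place on the way. How high is this saddle point? The climb comes out as an 8.2 kcal/mol barrier in electronic energy above the complex of the two partners at B3LYP-D3(BJ)/def2-SVP in the gas phase. Beside it stands a 7.9 kcal/mol barrier in electronic energy above the complex of the two partners at ωB97M-V/def2-TZVP//B3LYP-D3(BJ)/def2-SVP in the gas phase.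

Do O2-H1 and O1-H1, the two bonds at H1, change one after the other or together? Along the path O2-H1 and O1-H1 change together. Which of the two stands further along at the transition state? O2-H1 and O1-H1 are about equally far along at the transition state. At what place on the stretch does each of the three bonds reach its midpoint? C5-O1 is half changed at 43% of the stretch of the path in which the bonds change, O2-H1 is half changed at 43% of that stretch, and O1-H1 is half changed at 44% of that stretch. Along the path the bonds change in one stage.

Read C5-O1, O2-H1 and O1-H1 again: once 77% of the stretch of the path in which the bonds change lies behind, the electronic energy at B3LYP-D3(BJ)/def2-SVP in the gas phase has come to 17.6 kcal/mol below the complex of the two partners; C5-O1 measures 1.57 Å (bond order 0.85), O2-H1 measures 0.99 Å (0.76), O1-H1 measures 1.69 Å (0.11).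

The point at 77% of that stretch is not the path's end: its energy stands 13.5 kcal/mol above the minimum at the product end of the path. The step has a -31.1 kcal/mol reaction energy in electronic energy between the minima at the two ends of the path at B3LYP-D3(BJ)/def2-SVP in the gas phase.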